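`CCO[C:6](/[CH:5]=[CH:7]/CCC[CH:4]=[CH2:1])=[CH2:3]`

Note to self, one saddle point at three levels. The ethoxy group sits on C6, right next to the methylene end C3, and a chain of three methylene groups ties C7 to C4 in `CCO[C:6](/[CH:5]=[CH:7]/CCC[CH:4]=[CH2:1])=[CH2:3]>>CCO[C:6]1=[CH:5][C@H:7]2CCC[C@@H:4]2[CH2:1][CH2:3]1`. C5 and C7 each carry one hydrogen, and C7 also carries the chain. C4 carries the other end of that chain and is doubly bonded to the methylene end C1. So the open chain holds C3, C6, C5 and C7 in a row with two double bonds, and one more double bond at the other end of the tether.

C7-C4 forms and C3-C1 forms. C5-C6 rises to a double bond. C7-C5 drops to a single bond, C6-C3 drops to a single bond, and C4-C1 drops to a single bond. The product has a six-membered ring with the ethoxy group on its double bond, fused to a five-membered ring that contains the three chain methylenes.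

As drawn, from left to right, this step is an intramolecular Diels-Alder reaction.

The ring fusion at this saddle point is trans. The saddle point and the minima on both sides were optimised at B3LYP-D3(BJ)/def2-SVP, and the two other levels are single points on those geometries. What does another basis set do to the barrier? What does the third level do? How high is the barrier at each one?

For the bookkeeping, here the level is B3LYP-D3(BJ)/def2-SVP in the gas phase, energies are told in electronic energy and a barrier is measured from the reactant at its lowest located minimum, save where something else is named.

Take the change of basis set to start with: set against B3LYP-D3(BJ)/def2-SVP, B3LYP-D3(BJ)/6-31G(d)//B3LYP-D3(BJ)/def2-SVP moves the barrier, counted from the reactant at its lowest located minimum, by 0.6 kcal/mol: the two values count as about the same; both barriers are in electronic energy in the gas phase. Then the third level, which brings a different functional as well: set against B3LYP-D3(BJ)/def2-SVP, M06-2X/6-31G(d)//B3LYP-D3(BJ)/def2-SVP raises the barrier, counted from the reactant at its lowest located minimum, by 2.0 kcal/mol; both barriers are in electronic energy in the gas phase.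

Now the barriers themselves, for the open chain on its way to the saddle point. Level after level on the same structures (the saddle point and the minima on both sides, from B3LYP-D3(BJ)/def2-SVP), the barrier in electronic energy above the reactant at its lowest located minimum in the gas phase reads 29.0 kcal/mol at B3LYP-D3(BJ)/def2-SVP, 28.4 kcal/mol at B3LYP-D3(BJ)/6-31G(d) and 31.0 kcal/mol at M06-2X/6-31G(d).

Now the two-ring product against the open chain. The calculation puts the step at a reaction energy of -31.8 kcal/mol between the reactant and the product, each at its lowest located minimum, in electronic energy at B3LYP-D3(BJ)/def2-SVP in the gas phase. Next comes a reaction energy of -32.0 kcal/mol between the reactant and the product, each at its lowest located minimum, in electronic energy at B3LYP-D3(BJ)/6-31G(d)//B3LYP-D3(BJ)/def2-SVP in the gas phase. Last comes a reaction energy of -37.5 kcal/mol between the reactant and the product, each at its lowest located minimum, in electronic energy at M06-2X/6-31G(d)//B3LYP-D3(BJ)/def2-SVP in the gas phase.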